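The two molecules under discussion, `C[C:5](C)([CH2:9][C:8]#N)[O:3]N` and `C[O:3][C:5](C)(C)[CH2:9][C:8]#N`, share one skeleton: a tertiary carbon C5 carrying two methyl groups, an oxygen O3, and a methylene carbon C9 that holds the cyano group through its carbon C8. In the amino member O3 bears an amino group, and in the methyl member it bears a methyl group. The amino member runs as `C[C:5](C)([O:3]N)[CH2:9][C:8]#N>>C[C:5](C)=[CH2:9].N#[C:8][O:3]N`, the methyl member as `C[O:3][C:5](C)(C)[CH2:9][C:8]#N>>C[C:5](C)=[CH2:9].C[O:3][C:8]#N`. O3-C8 forms, C9-C8 breaks and C5-O3 breaks, while C5-C9 rises to a double bond. The atoms O3, C5, C9 and C8 form a ring of four atoms at the transition state. The one change thus sits directly on a reacting atom: O3 loses its bond to C5 and gains one to C8.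

From the structures one would expect this position to tell on the barrier directly. The forecaster pictured a polarized transition state, with cationic character at C5 and partial negative charge on O3. It reasoned that an amino group would withdraw charge inductively and would stabilize the negative charge on O3. It argued that the nitrogen lone pair would repel the oxygen lone pairs and would make O3 a more willing nucleophile toward C8. The methyl group was thought to offer only weak donation. The forecaster concluded that the amino member should have the lower barrier by a moderate margin.

What follows is electronic energy at ωB97M-V/def2-TZVP on geometries from B3LYP-D3(BJ)/def2-SVP in the gas phase wherever nothing else is named, with each barrier counted from the minimum at the reactant end of the path. The blind forecast that the amino member would have the lower barrier does not hold: the barrier in electronic energy above the minimum at the reactant end of the path at ωB97M-V/def2-TZVP//B3LYP-D3(BJ)/def2-SVP in the gas phase for the methyl member, 76.0 kcal/mol, is lower than that for the amino member, 77.6 kcal/mol. On the size of the separation between the members, the blind forecast of 3.0 kcal/mol for the gap by which the amino member would lie below the other, both barriers taken in electronic energy above the minimum at the reactant end of the path at ωB97M-V/def2-TZVP//B3LYP-D3(BJ)/def2-SVP in the gas phase, came out 4.6 kcal/mol too large. In the calculation, the barrier in electronic energy above the minimum at the reactant end of the path at ωB97M-V/def2-TZVP//B3LYP-D3(BJ)/def2-SVP in the gas phase of the amino member lies 1.6 kcal/mol above that of the methyl member.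

Each transition state can now be taken bond by bond. The varied group stands on the oxygen, and the bond that this oxygen gives up is the place to begin. C5-O3 at the transition state of the methyl member, 1.99 Å, is shorter than that bond at the transition state of the amino member, 2.09 Å. The bond to the cyano carbon comes next, and the calculation places C9-C8 at 1.61 Å at the transition state of the methyl member and C9-C8 at 1.64 Å at the transition state of the amino member.

The bond orders are of Wiberg's kind, in the IAO basis, at B3LYP-D3(BJ)/def2-SVP. On the new bond and the overall progress, the two members are about the same in the O3-C8 distance, the mean share of their change in bond order that the three forming and breaking bonds have made and the synchronicity, all at the transition state. Within each member the bonds can then be set against one another. At the transition state of the methyl member, C9-C8 is less advanced than O3-C8, and C5-O3 is further along than C9-C8 at the transition state of the methyl member. C5-O3 and O3-C8 are about equally far along at the transition state of the methyl member. Turning to the amino member, at the transition state of the amino member, C9-C8 is less advanced than O3-C8, and C5-O3 is further along than C9-C8 at the transition state of the amino member. Seen along the whole path, the transition state is central in both members.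

As for where the step ends, the reaction energy in electronic energy between the minima at the two ends of the path at ωB97M-V/def2-TZVP//B3LYP-D3(BJ)/def2-SVP in the gas phase for the methyl member, 29.4 kcal/mol, is lower than that for the amino member, 30.6 kcal/mol. The same geometries also carry a second pair of barriers. The methyl member has a barrier for the methyl member of 68.3 kcal/mol in electronic energy above the minimum at the reactant end of the path at B3LYP-D3(BJ)/def2-SVP in the gas phase. The amino member has a barrier for the amino member of 66.7 kcal/mol in electronic energy above the minimum at the reactant end of the path at B3LYP-D3(BJ)/def2-SVP in the gas phase.

Does the barrier in this pair go along with the C5-O3 distance at the transition state?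

In this pair the lower barrier in electronic energy above the minimum at the reactant end of the path at ωB97M-V/def2-TZVP//B3LYP-D3(BJ)/def2-SVP in the gas phase goes with the shorter C5-O3 distance at the transition state.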